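What could the forecaster see, and what was hidden? It had the two drawn structures, `C1=N[C@H]2C[C@H]2O1` and `[C-]1=[O+][C@@H]2C[C@@H]2N1`, the list of bonds that change, and the method to be used. It had no energy and no distance from any calculation.

What do the drawings themselves say? In `C1[C@H]2O[CH:6]=[N:7][C@@H]12>>C1[C@H]2[O+]=[C-:6][NH:7][C@@H]12` a five-membered ring holds an oxygen, C6 and N7, and it is fused to a three-membered carbon ring. H6 sits on C6 in the reactant and on N7 in the product. C6-H6 breaks and N7-H6 forms. C6 and N7 are direct neighbours, so the three reacting atoms make a ring of three at the saddle point.

How did the forecaster get from there to numbers? The forecaster reasoned that the product would be a carbene held up by its two heteroatom neighbours, and that it should still lie well above the reactant in energy. It reasoned that the barrier should contain this whole energy difference plus an intrinsic cost of moving the hydrogen. The forecaster pictured H6 bridging C6 and N7 in a tight arrangement of three centres. It expected a costly step to have a transition state close to the product side, with the bond to carbon stretched further than the bond to nitrogen. The forecaster thought that the fused three-membered ring should change little about this.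

Where does H6 stand at the saddle point? As reference marks the calculation gives a C6-H6 distance of 1.09 Å at the reactant end of the path and an N7-H6 distance of 1.01 Å at the product end of the path. Between these marks it finds N7-H6 at 1.29 Å and C6-H6 at 1.29 Å at the transition state.

Distances alone leave open how far the bonding has changed, and a definition is needed for that: the bond orders are of Wiberg's kind, in the IAO basis and the charges are IAO charges, at B3LYP-D3(BJ)/def2-SVP. With it the calculation gives a bond order of 0.48 for C6-H6 at the transition state and a bond order of 0.40 for N7-H6. For the ring bond between the two heavy atoms it gives a bond order of 1.59 for C6-N7. As a measure of position, on average the two forming and breaking bonds stand at 46% of their change in bond order. On the two bonds to hydrogen, at the transition state, C6-H6 and N7-H6 are about equally far along, and the path runs in one stage.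

What does H6 carry while it crosses? The calculation puts 0.16 e on H6 at the reactant end of the path and 0.27 e on H6 at the transition state.

How high is the climb? A convention has to be fixed beforehand: the level is ωB97M-V/def2-TZVP//B3LYP-D3(BJ)/def2-SVP in the gas phase and the energies are given in electronic energy, unless something else is named; a barrier is counted from the minimum at the reactant end of the path. The calculation then gives a barrier of 70.8 kcal/mol in electronic energy above the minimum at the reactant end of the path at ωB97M-V/def2-TZVP//B3LYP-D3(BJ)/def2-SVP in the gas phase. For the two ends it gives a reaction energy of 25.9 kcal/mol in electronic energy between the minima at the two ends of the path at ωB97M-V/def2-TZVP//B3LYP-D3(BJ)/def2-SVP in the gas phase.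

Now the guesses, one at a time. On the forming bond, the blind forecast of 1.30 Å for N7-H6 at the transition state came out 0.01 Å too long, which counts as a hit. On the breaking bond, the forecast of 1.35 Å for C6-H6 came out 0.06 Å too long, which counts as a hit. On the place of the saddle point along the path, the blind forecast that the transition state would be late does not hold: this is a central transition state. On the height, the blind forecast of 66.0 kcal/mol for the barrier in electronic energy above the minimum at the reactant end of the path at ωB97M-V/def2-TZVP//B3LYP-D3(BJ)/def2-SVP in the gas phase came out 4.8 kcal/mol too low.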